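Let us start with what the drawing shows. In `C[C:4](C[C:5](O)(O)[CH:2]=O)=[O:6]` the carbon C5 carries two hydroxyl groups and the formyl carbon C2, and a methylene group links it to C4. C4 is the ketone carbon: it bears a methyl group and is doubly bonded to O6. The formyl carbon C2 keeps its own hydrogen and its own carbonyl oxygen throughout.

Now we look at the product, `C[C@:4]1([O:6][CH:2]=O)C[C:5]1(O)O`. The formyl group sits on O6 there. C5-C2 breaks and C2-O6 forms. C5-C4 forms, and with the methylene carbon between them a three-membered carbon ring closes. C4-O6 drops to a single bond. The two hydroxyl groups stay on C5, and the methyl group stays on C4.

At the saddle point the reacting atoms C2, C5, C4 and O6 form a ring of four atoms. The whole reaction, for the board, is `C[C:4](C[C:5](O)(O)[CH:2]=O)=[O:6]>>C[C@:4]1([O:6][CH:2]=O)C[C:5]1(O)O`.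

The saddle point and the minima on both sides of it were optimised once, and every other level is a single point on those structures. Before any energy we fix the convention: the level is B3LYP-D3(BJ)/def2-SVP in the gas phase and the energies are given in electronic energy, unless something else is named; a barrier is counted from the minimum at the reactant end of the path.

What is open, then? How high is the climb to this four-membered arrangement? By how much does the number differ when the energy is taken again at the other levels, and in which direction? What does the dispersion term contribute by itself?

We take the dispersion term as our starting question, staying within one family of names: at B3LYP-D3(BJ)/def2-SVP, in electronic energy, the D3(BJ) dispersion term moves the barrier, counted from the minimum at the reactant end of the path, by 0.8 kcal/mol, which counts as about the same.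

Next we turn to the remaining level, and the calculation finds that going from B3LYP-D3(BJ)/def2-SVP to M06-2X/def2-TZVP//B3LYP-D3(BJ)/def2-SVP, in electronic energy in the gas phase, lowers the barrier, counted from the minimum at the reactant end of the path, by 2.8 kcal/mol.

With the shifts on the board, we write the barriers themselves beside them: the barrier in electronic energy above the minimum at the reactant end of the path in the gas phase, always with the saddle point and the minima on both sides as optimised at B3LYP-D3(BJ)/def2-SVP, comes to 72.8 kcal/mol at B3LYP-D3(BJ)/def2-SVP, 73.7 kcal/mol at B3LYP/def2-SVP and 70.1 kcal/mol at M06-2X/def2-TZVP.

The remaining question is where the product minimum lies against the reactant minimum. For the geometry's own level we write down a reaction energy in electronic energy between the minima at the two ends of the path at B3LYP-D3(BJ)/def2-SVP in the gas phase that comes to 13.0 kcal/mol. Leaving the dispersion term out, we have a reaction energy in electronic energy between the minima at the two ends of the path at B3LYP/def2-SVP//B3LYP-D3(BJ)/def2-SVP in the gas phase that comes to 12.8 kcal/mol. The third entry on the board is a reaction energy in electronic energy between the minima at the two ends of the path at M06-2X/def2-TZVP//B3LYP-D3(BJ)/def2-SVP in the gas phase that comes to 9.7 kcal/mol.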